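Which bonds have to be made and broken in `[CH2:2]=[S+:6][O-:3].C/[CH:9]=[CH:7]\c1cccnc1>>C[C@@H:9]1[CH2:2][S:6][O:3][C@@H:7]1c1cccnc1`?

As drawn, from left to right, this step is a 1,3-dipolar cycloaddition of a sulfine (a thiocarbonyl oxide) to an alkene.

Two bonds form, C2-C9 and O3-C7. No bond breaks outright: C2-S6 drops to a single bond, and C9-C7 drops to a single bond.

What does each molecule bring to those bonds? In the sulfine, C2 is a methylene end, double-bonded to S6. S6 carries the formal positive charge, and O3, singly bonded to S6, carries the formal negative charge. The alkene is drawn cis. C9 bears a methyl group and one hydrogen; C7 bears one hydrogen and a pyridine ring, attached through a ring carbon that is one atom away from the ring nitrogen.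

What do the new bonds build? The product holds a saturated ring of five atoms, running C2, S6, O3, C7, C9 and back to C2. S6 and O3 carry no formal charge there, and C7 and C9 are both drawn as stereocentres.

The structures are the gas-phase ones throughout, and a solvent model is laid on them in single-point calculations; a barrier is counted from the separated molecules; all barriers rest on electronic energies from B3LYP-D3(BJ)/def2-SVP. From the gas phase to a conductor-like polarizable continuum model of acetonitrile this step's barrier goes from 8.3 kcal/mol to 8.9 kcal/mol: a change of +0.6 kcal/mol. In the class as counted, 492 steps, the shifts centre on a median of +2.5 kcal/mol, with eight of ten inside +1.2 kcal/mol to +3.6 kcal/mol; this step, itself counted, lies below that span. As for a further step of this class, the class's rule gives that step's barrier in the conductor-like model of acetonitrile as the one in the gas phase plus 2.5 kcal/mol, the margin being 1.3 kcal/mol, the span's greatest distance from the median; the margin is as wide as the shift scatters in the class and says nothing of a model's accuracy; the margin of this class is larger than half of its median shift (1.3 kcal/mol against 2.5 kcal/mol): in eight of ten counted steps the barrier shifts the same way, by +1.2 kcal/mol at one end and +3.6 kcal/mol at the other. Taking this step as the case, 8.3 kcal/mol plus 2.5 kcal/mol is 10.8 kcal/mol, while the conductor-like model of acetonitrile gives 8.9 kcal/mol; the gap, 1.9 kcal/mol, lies outside the margin; with nothing added the gap would be 0.6 kcal/mol: on this step the rule does worse than leaving the barrier as it is. With the geometries unchanged, a better level, ωB97M-V/def2-TZVP, gives this step a gas-phase barrier of 20.0 kcal/mol.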